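Read the two molecules as drawn. In the diene `Cl[C:9]1=[CH:1][CH:5]=[CH:6]C1` a chlorine atom sits on C9, one end of the conjugated chain C9, C1, C5, C6, and a methylene group joins C9 and C6 into a ring of five carbon atoms. In the alkene `O=C/[CH:2]=[CH:4]/C(F)(F)F` the aldehyde group sits on C2 and the trifluoromethyl group on C4, on opposite sides of the double bond.

Which bonds have to change to reach `O=C[C@@H:2]1[C@@:9]2(Cl)C[C@H:6]([CH:5]=[CH:1]2)[C@H:4]1C(F)(F)F`? C9-C2 forms and C6-C4 forms. C9-C1 drops to a single bond, C5-C6 drops to a single bond, and C2-C4 drops to a single bond. C1-C5 rises to a double bond. The chlorine-bearing carbon C9 ends up next to the carbon with the aldehyde group, and C6 next to the carbon with the trifluoromethyl group.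

What shape does the saddle point have? The reacting atoms form a ring of six atoms there, the diene is s-cis, and the approach is endo. This saddle point and the minima on both sides of it were optimised at B3LYP-D3(BJ)/def2-SVP in the gas phase; every other level named below is a single point on those structures.

How high is the barrier, and how does the number differ from one level to the next? A convention comes before any energy: energies are given in electronic energy at B3LYP-D3(BJ)/def2-SVP in the gas phase, unless something else is named, and a barrier is counted from the separated molecules.

For the levels one after another, the barrier in electronic energy above the separated molecules in the gas phase, always with the saddle point and the minima on both sides as optimised at B3LYP-D3(BJ)/def2-SVP, comes to 2.3 kcal/mol at B3LYP-D3(BJ)/def2-SVP, 8.4 kcal/mol at B3LYP-D3(BJ)/def2-TZVP, 6.4 kcal/mol at M06-2X/6-311+G(d,p), 5.4 kcal/mol at PBE0-D3(BJ)/def2-TZVP and 6.7 kcal/mol at ωB97X-D/def2-SVP.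

What does each level give for the reaction energy? The geometry's own level yields a reaction energy of -32.4 kcal/mol in electronic energy between the separate, relaxed molecules of the two sides at B3LYP-D3(BJ)/def2-SVP in the gas phase. With the other basis set and the same functional the result is a reaction energy of -23.3 kcal/mol in electronic energy between the separate, relaxed molecules of the two sides at B3LYP-D3(BJ)/def2-TZVP//B3LYP-D3(BJ)/def2-SVP in the gas phase. Next stands a reaction energy of -35.2 kcal/mol in electronic energy between the separate, relaxed molecules of the two sides at M06-2X/6-311+G(d,p)//B3LYP-D3(BJ)/def2-SVP in the gas phase. Then comes a reaction energy of -34.3 kcal/mol in electronic energy between the separate, relaxed molecules of the two sides at PBE0-D3(BJ)/def2-TZVP//B3LYP-D3(BJ)/def2-SVP in the gas phase. The remaining level has a reaction energy of -39.5 kcal/mol in electronic energy between the separate, relaxed molecules of the two sides at ωB97X-D/def2-SVP//B3LYP-D3(BJ)/def2-SVP in the gas phase.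

How large is each shift of the barrier against the level of the geometry? In the same order of levels, going from B3LYP-D3(BJ)/def2-SVP to B3LYP-D3(BJ)/def2-TZVP//B3LYP-D3(BJ)/def2-SVP, in electronic energy in the gas phase, raises the barrier, counted from the separated molecules, by 6.2 kcal/mol. Going from B3LYP-D3(BJ)/def2-SVP to M06-2X/6-311+G(d,p)//B3LYP-D3(BJ)/def2-SVP, in electronic energy in the gas phase, raises the barrier, counted from the separated molecules, by 4.2 kcal/mol. Going from B3LYP-D3(BJ)/def2-SVP to PBE0-D3(BJ)/def2-TZVP//B3LYP-D3(BJ)/def2-SVP, in electronic energy in the gas phase, raises the barrier, counted from the separated molecules, by 3.1 kcal/mol. Going from B3LYP-D3(BJ)/def2-SVP to ωB97X-D/def2-SVP//B3LYP-D3(BJ)/def2-SVP, in electronic energy in the gas phase, raises the barrier, counted from the separated molecules, by 4.4 kcal/mol.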